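In `[F:3][C:5][F:1].CC(C)(c1cccc(C#N)c1)[C:6]#[CH:8]>>CC(C)(c1cccc(C#N)c1)[C:6]1=[CH:8][C@@:5]1([F:3])[F:1]` the bonds to be made are C5-C8 and C5-C6, and both start from the same carbon. The step drawn here, read from left to right, is an addition of a singlet carbene to an alkyne (a cyclopropene forms). The carbene partner is difluorocarbene, `[F:3][C:5][F:1]`. C5 carries F3 and F1 and has no other bond, which leaves it with two bonds and in need of two further ones to reach four. Neither partner carries a formal charge. The other partner is `[CH:8]#[C:6]C(C)(C)c1cccc(C#N)c1`, a terminal alkyne. C8 is its end carbon and carries one hydrogen. C6 is the inner alkyne carbon, and it is bonded to a quaternary carbon that holds two methyl groups and a benzene ring. The ring has a cyano group meta to that quaternary carbon. No bond is drawn as broken outright: C8-C6 starts as a triple bond and drops to a double bond. C8 and C6 each give up one of the three bonds between them, and each takes one bond to C5. The product, `CC(C)([C:6]1=[CH:8][C:5]1([F:3])[F:1])c1cccc(C#N)c1`, has a new three-membered all-carbon ring. In that ring C5 bears F3 and F1, C6 bears the quaternary carbon, and C8 bears its hydrogen. One level throughout, B3LYP-D3(BJ)/def2-SVP, gas phase, geometries and harmonic frequencies included; in this class two molecules meet at the saddle point; each barrier is taken from the separated molecules. Zero-point energy is what a molecule's vibrations keep at absolute zero; a barrier takes in its change from starting point to saddle point. In electronic energy the barrier is 3.8 kcal/mol, with zero-point energy 4.5 kcal/mol: this step's correction comes to +0.7 kcal/mol. In the 94 steps counted for this class the median correction is +0.8 kcal/mol, four in five from +0.6 kcal/mol to +0.9 kcal/mol; this step's correction lies inside that range. Adding 0.8 kcal/mol to the electronic barrier of each of these steps gave the one with zero-point energy to within 0.2 kcal/mol in at least four cases in five: the margin to keep. Tried on this step: 3.8 kcal/mol and 0.8 kcal/mol add up to 4.6 kcal/mol; the calculation gives 4.5 kcal/mol: 0.1 kcal/mol off, inside the margin. B3LYP-D3(BJ)/def2-SVP puts this step's electronic barrier too low: on the same geometries ωB97M-V/def2-TZVP gives 11.1 kcal/mol.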